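`C[c:9]1[n:1][n:5][n:7](-c2ccc(F)cc2)[n:8]1`

The bonds to be made and broken, C9-N1, N7-N5, C9-N8 and N5-N1, are those between the labelled atoms in `C[c:9]1[n:1][n:5][n:7](-c2ccc(F)cc2)[n:8]1>>C[C:9]#[N+:8][N-:7]c1ccc(F)cc1.[N:1]#[N:5]`. As drawn, from left to right, this step is a loss of dinitrogen from a 2,5-disubstituted tetrazole to a nitrile imine.

The reactant `C[c:9]1[n:1][n:5][n:7](-c2ccc(F)cc2)[n:8]1` is one molecule built on a five-membered ring of one carbon and four nitrogen atoms, which runs C9, N1, N5, N7, N8 and back to C9. C9 carries a methyl group outside the ring. N7 carries a para-fluorophenyl group, joined through a carbon of the phenyl ring. N1, N5 and N8 carry no substituent, and N8 lies between the two substituted ring atoms, bonded to both C9 and N7. Two ring bonds break: C9-N1 and N7-N5. They stand on either side of the pair N1 and N5, so this pair leaves the ring as one unit, and one molecule on the left gives two on the right. No bond forms between atoms that were apart in the reactant. In `[N:1]#[N:5]`, dinitrogen, N5-N1 is drawn as a triple bond, and neither nitrogen bears anything else. The other three ring atoms make up the open chain of `C[C:9]#[N+:8][N-:7]c1ccc(F)cc1`, where the five-membered ring is gone. C9-N8 is drawn there as a triple bond, with the methyl group on C9 and a formal positive charge on N8. N7 keeps its bond to N8, bears a formal negative charge and still holds the para-fluorophenyl group.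

Counted from the reactant at its lowest located minimum; in this class one molecule passes through the saddle point; all at B3LYP-D3(BJ)/def2-SVP in the gas phase, the geometries and harmonic frequencies too. Vibrations keep half a quantum each even at absolute zero: the zero-point energy; its change on the way to the saddle point goes into the barrier. This reaction's barrier: 39.1 kcal/mol in electronic energy, 35.5 kcal/mol with zero-point energy; the correction is -3.6 kcal/mol. 197 reactions counted for the class: a median correction of -3.7 kcal/mol, four in five between -3.9 kcal/mol and -3.6 kcal/mol. Among these reactions a correction of -3.7 kcal/mol brought the electronic barrier to the one with zero-point energy, within a margin of 0.2 kcal/mol, in at least four cases in five. For this reaction the median correction gives 35.4 kcal/mol, the computed barrier 35.5 kcal/mol: a gap of 0.1 kcal/mol, inside the margin.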